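Student: How far along its path does the saddle point of this rearrangement lie, and does that go with the other steps of its class?

Tutor: Begin at the reactant end of the path, before any bond has started to change, with the whole step in front of you: `CNC(=O)[C:7]([CH2:5][O:9][CH:1]=[CH2:4])=[CH2:6]>>CNC(=O)[C:7](=[CH2:5])[CH2:6][CH2:4][CH:1]=[O:9]`. The step drawn here, read from left to right, is a Claisen-type [3,3]-sigmatropic rearrangement of an allyl vinyl or allyl aryl ether, sulfide or amine.

Read the left-hand structure atom by atom. The reactant is one open-chain molecule, an ether. Its oxygen, O9, is bonded to two carbons. On one side stands C1, which carries one hydrogen and is double-bonded to the terminal methylene C4; together these two carbons make up the vinyl group. On the other side stands the methylene C5, which is bonded to C7. C7 is double-bonded to a second terminal methylene, C6, and it also carries an amide group, joined through the carbonyl carbon. The amide nitrogen carries a methyl group and a hydrogen. The carbons C1, C4, C5 and C6 bear hydrogen alone as substituents.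

Now walk along the chain: C4, C1, O9, C5, C7, C6. That is a row of six atoms with a carbon-carbon double bond near each end, and its two end carbons are the terminal methylenes.

Those two ends are the atoms that meet: the new bond C4-C6 forms. In the middle of the row, O9-C5 breaks. The four bonds in between change their order. C1-O9 rises to a double bond, so C1 becomes an aldehyde carbon, and C4-C1 drops to a single bond. On the other side of the row, C5-C7 rises to a double bond, and C7-C6 drops to a single bond.

The product, `[CH2:5]=[C:7]([CH2:6][CH2:4][CH:1]=[O:9])C(=O)NC`, is again one open-chain molecule. Its aldehyde carbon C1 is bonded to C4, C4 to C6, and C6 to C7. C7 still carries the amide group, and C5 is now the terminal methylene double-bonded to it.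

Between these two structures lies the saddle point, where C1, C4, C6, C7, C5 and O9 form a ring of six reacting atoms, a boat in shape.

How far a bond has come means the share that it has made of its change in Wiberg bond order between the path's two ends; energies are electronic, at B3LYP-D3(BJ)/def2-SVP, in the gas phase, counted from the minimum at the reactant end of the path.

30.6 kcal/mol up to the saddle point, -16.4 kcal/mol from end to end of the path.

The saddle point in numbers: C4-C6 2.41 Å (bond order 0.30) and O9-C5 1.97 Å (bond order 0.40).

There the two forming and breaking bonds have come 44% of their way on the mean; in its class, 2,117 steps computed alike, the median is 44% and eight of ten lie between 37% and 54%: this step lies inside that span.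

Cut in two at their median reaction energy, -16.3 kcal/mol, these steps part so: the more downhill half has its saddle points at a median of 41%, the other half at 46%: in this class the bonds have come less far at the saddle points of the more downhill steps; this step is of the more downhill half.

Beside two other classes computed alike, from the most downhill on, each with its median reaction energy and the median of how far the bonds have come at its saddle points: 3,848 steps of the kind a Diels-Alder reaction: -34.9 kcal/mol, 35%; this step's own class, 2,117 steps: -16.3 kcal/mol, 44%; 74 steps of the kind a loss of dinitrogen from a 2,5-disubstituted tetrazole to a nitrile imine: +20.4 kcal/mol, 68%.

In this step's class the bonds have come within 10 points of the class's median in eight of ten or more of the steps: so much to allow for on a next step of the class; less far the more downhill that next step is.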